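`C/[N:2]=[N+:5](\[O-:1])[C@@H:3](C)N`

The bond C3-O1 has to be made and the bond C3-N5 broken in `C/[N:2]=[N+:5](\[O-:1])[C@@H:3](C)N>>C/[N:2]=[N:5]\[O:1][CH:3](C)N`: what barrier does this step have in two kinds of calculation, and what allowance does a next step of its class need?

The bonds that change in this step: a carbon-oxygen bond forms and a carbon-nitrogen bond breaks; the members of its class, steps that start from one molecule, drawn from a public data set and recomputed here, share this pattern. Membership goes by the changing bonds and by which of them share an atom, not by what else the molecule bears; the largest member has 10 non-hydrogen atoms.

The reactant is an open-chain azoxy compound. N2 carries a methyl group and is doubly bonded to N5. N5 carries the formal positive charge and bears two further atoms: O1, with the formal negative charge, and C3. C3 is a stereocentre, drawn with a defined configuration, and bears one hydrogen, a methyl group and an amino group. O1 and N5 are already bonded to each other in the reactant, so C3 changes its partner between two neighbouring atoms, and one molecule is all the step needs. At the saddle point, C3, O1 and N5 form a three-membered ring, with N2 outside it. In the product, the new bond C3-O1 makes O1 the link between C3 and N5, N5 has N2 and O1 as its neighbours, no atom carries a formal charge, and C3 is drawn without a configuration.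

Counted from the minimum at the reactant end of the path: electronic energies, gas phase, geometries from B3LYP-D3(BJ)/def2-SVP throughout. 50.1 kcal/mol at M06-2X/def2-TZVP, 48.1 kcal/mol at ωB97M-V/def2-TZVP: this step's barrier moves by -2.0 kcal/mol between the two. The class's own record, 145 steps computed alike: a median move of -2.1 kcal/mol, eight of ten from -3.2 kcal/mol to +0.1 kcal/mol: this step lies inside that span. A median move of -2.1 kcal/mol is less than the scatter around it: the allowance counts for more than the median; for a next step computed alike expect the barrier at ωB97M-V/def2-TZVP within 2.2 kcal/mol of its barrier at M06-2X/def2-TZVP plus the class's median: in the class itself that held for eight of ten or more of the steps. Left as it stands, this step's 50.1 kcal/mol at M06-2X/def2-TZVP lies 2.0 kcal/mol from its barrier at ωB97M-V/def2-TZVP; the sum with the median, 48.0 kcal/mol, is 0.1 kcal/mol off, within the allowance. This step belongs to the 145 steps counted.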